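How high is the top of this step, and how far along are the new bonds once it is reached?

The step as drawn: `COC(=O)[C:4](C)=[N+:5]=[N-:2].CCC[C:6]#[N:3]>>CCC[C:6]1=[N:3][N:2]=[N:5][C@@:4]1(C)C(=O)OC`. The step drawn here, read from left to right, is a 1,3-dipolar cycloaddition of a diazo compound to a cyano group. Partner A is `COC(=O)[C:4](C)=[N+:5]=[N-:2]`, which bears N2, C4 and N5, and partner B is `CCC[C:6]#[N:3]`, which bears N3 and C6.

Reading the drawing: C4 carries a methyl group and the ester group, and it is double-bonded to N5, which is double-bonded to the terminal N2. C6 carries a propyl chain and is triple-bonded to N3. In the product, C4, C6, N3, N2 and N5 make a five-membered ring, with the methyl group and the ester group both on C4. Two bonds form, C4-C6 and N2-N3. C4-N5 drops to a single bond, and C6-N3 goes from triple to double.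

Open points: how stretched are the new contacts at the saddle point, how much of the old bonding has gone by then, and does either partner stand out as the one giving electrons?

The saddle point shows lengths of 1.99 Å for C4-C6 and 2.17 Å for N2-N3 at the transition state. For scale, the closed ring has a C4-C6 distance of 1.51 Å at the product end of the path and an N2-N3 distance of 1.45 Å. The saddle structure has a single imaginary frequency of 498i cm-1, and of the stretching of the two forming bonds in the imaginary mode, C4-C6 makes up 81%.

How far has each new bond come? By bond order is meant the Wiberg bond order in the IAO basis, by charge the IAO charge, at B3LYP-D3(BJ)/def2-SVP. C4-C6 stands at 46% of its change in bond order at the transition state, and N2-N3 stands at 32% of its change in bond order. On average the two forming bonds stand at 39% of their change in bond order. Among the bonds already present, the optimised structure has C4-N5 with a bond order of 1.12, C6-N3 with a bond order of 2.43 and N5-N2 with a bond order of 2.34. This is an early transition state. Along the path the bonds change in one stage.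

Now the electrons. Which orbital pairing stands out? The gap from the HOMO of partner A to the LUMO of partner B at B3LYP-D3(BJ)/def2-SVP, 6.9 eV, and the gap from the HOMO of partner B to the LUMO of partner A at B3LYP-D3(BJ)/def2-SVP, 7.1 eV, are about the same. What happens to the charge on the two carbons? Partner A has C4 with a charge of -0.11 e at the reactant end of the path, then C4 with a charge of -0.01 e at the transition state. Partner B has C6 with a charge of 0.14 e at the reactant end of the path, then C6 with a charge of 0.09 e at the transition state.

Last, the cost. What follows is electronic energy at ωB97M-V/def2-TZVP on geometries from B3LYP-D3(BJ)/def2-SVP in the gas phase, with each barrier counted from the complex of the two partners, wherever nothing else is named. The climb comes out as a barrier of 31.1 kcal/mol at ωB97M-V/def2-TZVP//B3LYP-D3(BJ)/def2-SVP in the gas phase, in electronic energy, above the complex of the two partners. The step closes with a reaction energy of -0.5 kcal/mol at ωB97M-V/def2-TZVP//B3LYP-D3(BJ)/def2-SVP in the gas phase, in electronic energy, between the minima at the two ends of the path.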